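`C[Si:6]Cl.C[Si](C)(C)C[SiH3:9]`

Notes on this step, so I can find my way back in. Si6 carries a methyl group and a chlorine and has just those two substituents. Si9 carries H9, two further hydrogens and a methylene carbon, and that carbon leads on to a trimethylsilyl group. The reaction as drawn: `C[Si:6]Cl.C[Si](C)(C)C[SiH3:9]>>C[Si](C)(C)C[SiH2:9][Si@H:6](C)Cl`. As drawn, from left to right, this step is an insertion of a silylene into the Si-H bond of a hydrosilane. The silylene in this step bears a chlorine atom on its silicon. Comparing the two sides, Si6-Si9 forms, Si6-H9 forms and Si9-H9 breaks, so H9 moves from Si9 onto Si6 and the two silicon atoms end up joined.

The forecaster pictured Si6 as a silylene with a lone pair and an empty orbital. It reasoned that the hydrogens on Si9 would be hydridic, which would make Si9-H9 a good target for the empty orbital. The forecaster reasoned that H9 would be drawn toward Si6 and start to bridge the two silicon atoms while still attached to Si9. Only then should the lone pair on Si6 swing in to build Si6-Si9. Si6-H9 was thought to change before Si6-Si9. The forecaster expected a rotation of the silylene fragment into place beyond the barrier, which would give the path a two-stage character. It reasoned that the chlorine would donate lone-pair density into the vacant orbital of Si6 and raise the barrier. The forecaster judged the insertion strongly exothermic and concluded that the transition state should be early. It expected long forming contacts there and a Si9-H9 bond only slightly stretched. It guessed a figure for the barrier above the encounter complex.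

Now along the path. What follows is electronic energy at B3LYP-D3(BJ)/def2-SVP in the gas phase wherever nothing else is named, with each barrier counted from the complex of the two partners. Charges are IAO charges and bond orders are Wiberg bond orders in the IAO basis. Take the contacts around Si6 and H9: 1% into the stretch of the path in which the bonds change, the electronic energy at B3LYP-D3(BJ)/def2-SVP in the gas phase stands at 5.4 kcal/mol above the complex of the two partners; Si6-Si9 is 2.81 Å long (bond order 0.22), Si6-H9 is 1.92 Å long (0.26), Si9-H9 is 1.53 Å long (0.70).

Where does the transition state lie? The transition state lies at 55% of the stretch of the path in which the bonds change. The blind forecast that the transition state would be early does not hold: judged by how far the bond changes have come at the transition state, 54% on average (under 40% early, over 60% late), the transition state is central; the per cent of the stretch says where it lies on the way, which is another measure.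

How high is the barrier? The calculation finds a barrier of 9.4 kcal/mol in electronic energy above the complex of the two partners at ωB97M-V/def2-TZVP//B3LYP-D3(BJ)/def2-SVP in the gas phase. Next to it stands a barrier of 12.2 kcal/mol in electronic energy above the complex of the two partners at B3LYP-D3(BJ)/def2-SVP in the gas phase. The blind forecast of 7.0 kcal/mol for the barrier in electronic energy above the complex of the two partners at B3LYP-D3(BJ)/def2-SVP in the gas phase lies 5.2 kcal/mol under the calculated value.

Now the three changing bonds, each by its midpoint. Si6-Si9 is half changed at 49% of the stretch of the path in which the bonds change; Si6-H9 is half changed at 53% of that stretch; Si9-H9 is half changed at 55% of that stretch. On the sequence, the blind forecast that Si6-H9 would change before Si6-Si9 along the path stays open: the calculation does not settle it. As for the profile, the forecast that the path would run in two stages does not hold: the path has a single stage.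

Now Si9-H9 and Si6-H9 once more: 98% into the stretch of the path in which the bonds change, the electronic energy at B3LYP-D3(BJ)/def2-SVP in the gas phase stands at 1.4 kcal/mol below the complex of the two partners; Si6-Si9 is 2.34 Å long (bond order 0.91), Si6-H9 is 1.54 Å long (0.87), Si9-H9 is 2.33 Å long (0.04). The point at 98% of that stretch is not the path's end: its energy stands 33.7 kcal/mol above the minimum at the product end of the path. The calculation gives a reaction energy in electronic energy between the minima at the two ends of the path at B3LYP-D3(BJ)/def2-SVP in the gas phase that comes to -35.1 kcal/mol.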